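Look at the two rings on the board, `CO[C:3]1=[C:7](C(F)(F)F)[CH2:2][N:9]=[N:6][CH2:1]1` and `CO[C:3]1=[C:7](c2ccccn2)[CH2:2][N:9]=[N:6][CH2:1]1`. Both are six-membered rings. In each, C3 carries a methoxy group and is double-bonded to C7, while the methylene carbons C1 and C2 hold the doubly bonded nitrogens N6 and N9. What is changed? The group on C7 alone: trifluoromethyl in one member, 2-pyridyl in the other.

What has to happen in this step? C2-N9 breaks and C1-N6 breaks, N6-N9 rises to a triple bond as dinitrogen leaves, C7-C3 drops to a single bond, C2-C7 rises to a double bond, and C3-C1 rises to a double bond. You end at the diene, `[CH2:1]=[C:3](OC)[C:7](=[CH2:2])C(F)(F)F` or `[CH2:1]=[C:3](OC)[C:7](=[CH2:2])c1ccccn1`. The varied group sits right on C7, where two of those changing bonds meet.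

From the structures alone, what would you guess? The forecaster reasoned that the pyridyl ring on C7 would extend the conjugated system being born at the transition state. The forecaster thought that the trifluoromethyl group could not do this, since it would act by induction alone. The forecaster argued that its polar hold on the starting alkene would fade as the bond order at C7 dropped. The forecaster expected the 2-pyridyl member to have the lower barrier, and it guessed a size for that gap.

Unless something else is named, an energy here is an electronic energy at ωB97M-V/def2-TZVP on geometries from B3LYP-D3(BJ)/def2-SVP in the gas phase, and a barrier is counted from the reactant at its lowest located minimum. On the ordering of the two barriers, the blind forecast that the 2-pyridyl member would have the lower barrier does not hold: the barrier in electronic energy above the reactant at its lowest located minimum at ωB97M-V/def2-TZVP//B3LYP-D3(BJ)/def2-SVP in the gas phase for the trifluoromethyl member, 12.1 kcal/mol, is lower than that for the 2-pyridyl member, 13.7 kcal/mol. In the calculation, the barrier in electronic energy above the reactant at its lowest located minimum at ωB97M-V/def2-TZVP//B3LYP-D3(BJ)/def2-SVP in the gas phase of the trifluoromethyl member lies 1.6 kcal/mol below that of the 2-pyridyl member. The blind forecast of 2.0 kcal/mol for the gap by which the 2-pyridyl member would lie below the other, both barriers taken in electronic energy above the reactant at its lowest located minimum at ωB97M-V/def2-TZVP//B3LYP-D3(BJ)/def2-SVP in the gas phase, came out 3.6 kcal/mol too large.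

Now open up each transition state. How long is C2-N9, the bond on the carbon joined to C7? You have a C2-N9 distance of 1.73 Å at the transition state of the trifluoromethyl member, beside a C2-N9 distance of 1.70 Å at the transition state of the 2-pyridyl member. Then C1-N6, on the methylene carbon joined to C3. C1-N6 at the transition state of the trifluoromethyl member, 1.91 Å, is shorter than that bond at the transition state of the 2-pyridyl member, 1.98 Å.

Next, the bond orders. By bond order is meant the Wiberg bond order in the IAO basis, at B3LYP-D3(BJ)/def2-SVP. How much of the change in the two breaking bonds is done at that point? The mean share of their change in bond order that the two breaking bonds have made at the transition state of the 2-pyridyl member, 38%, and that at the transition state of the trifluoromethyl member, 37%, are about the same, and the transition state is early in both members. How evenly do they share it? The synchronicity at the transition state of the 2-pyridyl member, 0.78, is smaller than that at the transition state of the trifluoromethyl member, 0.87.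

And where does the step end? The reaction energy in electronic energy between the separate, relaxed molecules of the two sides at ωB97M-V/def2-TZVP//B3LYP-D3(BJ)/def2-SVP in the gas phase for the 2-pyridyl member, -38.1 kcal/mol, is higher than that for the trifluoromethyl member, -40.5 kcal/mol. Go back to the barriers once more. The barrier in electronic energy above the reactant at its lowest located minimum at B3LYP-D3(BJ)/def2-SVP in the gas phase for the 2-pyridyl member, 10.5 kcal/mol, and that for the trifluoromethyl member, 10.4 kcal/mol, are about the same.

And the C1-N6 distance at the transition state, does it go along with the barrier?

In this pair the lower barrier in electronic energy above the reactant at its lowest located minimum at ωB97M-V/def2-TZVP//B3LYP-D3(BJ)/def2-SVP in the gas phase goes with the shorter C1-N6 distance at the transition state.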